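`C=C[C:2]#[N+:4][O-:3].C[C:6]1=[CH:5]C1`

Two bonds have to be made here, C2-C6 and O3-C5, and each joins an end of one molecule to an end of the other. In the same step C2-N4 drops to a double bond and C6-C5 drops to a single bond. The whole change, with the reacting atoms labelled, is `C=C[C:2]#[N+:4][O-:3].C[C:6]1=[CH:5]C1>>C=C[C:2]1=[N:4][O:3][C@@H:5]2C[C@:6]12C`.

One molecule is the nitrile oxide `C=CC#[N+][O-]`, labelled `C=C[C:2]#[N+:4][O-:3]`. Its reacting chain runs from C2 through N4 to O3, with a formal positive charge on N4 and a formal negative charge on O3. A vinyl group sits on C2, and its own carbon-carbon double bond is still there in the product.

The other molecule is the cyclopropene `CC1=CC1`, labelled `C[C:6]1=[CH:5]C1`. Its three-membered ring holds C5, C6 and a methylene carbon. C6 carries a methyl group, and C5 carries a single hydrogen.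

The product is `C=CC1=NO[C@@H]2C[C@]12C`, labelled `C=C[C:2]1=[N:4][O:3][C@@H:5]2C[C@:6]12C`. As drawn it has two rings. The five-membered ring runs through C2, N4, O3, C5 and C6, and the three-membered ring stays closed and shares the edge between C5 and C6. The formal charges are gone, and the molecule is drawn neutral at every atom. The vinyl group stays on C2, which is now a ring carbon doubly bonded to N4. The methyl group stays on C6, which now has four carbon neighbours and no hydrogen, and it stands next to the vinyl-bearing C2. C5 keeps its hydrogen and now carries the ring oxygen O3. The methylene carbon still bridges C5 and C6. Both C5 and C6 are drawn as defined stereocentres.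

A card of this reaction's class is counted over 54 reactions that we have computed ourselves, each with a path that joins its two ends; each is, as drawn, a 1,3-dipolar cycloaddition of a nitrile oxide to an alkene; all of them pair a nitrile oxide with a cyclopropene. At ωB97M-V/def2-TZVP//B3LYP-D3(BJ)/def2-SVP in the gas phase, all energies are electronic; a barrier counts from the separated molecules. On the card the middle eight tenths of the barriers run from 8.6 kcal/mol to 12.7 kcal/mol, around a median of 9.7 kcal/mol. Tried on its own members, each left out in turn, the median of the others misses the calculated barrier by 1.4 kcal/mol on the mean; 70% of these estimates lie within two kcal/mol. This reaction's own estimate, made without it, is 9.7 kcal/mol. The barrier from the calculation itself is 13.6 kcal/mol. Against the card's middle eight tenths this barrier lies over the span's upper end. The estimate came out 3.9 kcal/mol too low, a miss larger than the card's mean error of 1.4 kcal/mol. At the saddle point, for C2-C6 eight of ten of the card's reactions have 2.26 Å to 2.31 Å, the card estimates 2.28 Å, and the calculation gives 2.31 Å; for O3-C5 eight of ten of the card's reactions have 2.35 Å to 2.52 Å, the card estimates 2.43 Å, and the calculation gives 2.37 Å. The saddle point is early, judged by how far the bond changes have come.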